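At the reactant end of the path stand two separate molecules. One molecule, `C[C:3]#[N+:1][S-:5]`, is a chain of C3, N1 and S5 with a methyl group on C3. C3-N1 is drawn as a triple bond, N1 carries a formal positive charge and S5 carries a formal negative charge. The other molecule, `CCO[CH:2]=[C:9](C)C`, holds a carbon-carbon double bond, C2-C9. C2 bears an ethoxy group and one hydrogen, and C9 bears two methyl groups.

The reaction as drawn is `C[C:3]#[N+:1][S-:5].CCO[CH:2]=[C:9](C)C>>CCO[C@@H:2]1[C:3](C)=[N:1][S:5][C:9]1(C)C`. The step drawn here, read from left to right, is a 1,3-dipolar cycloaddition of a nitrile sulfide to an alkene.

The drawing shows which bonds must change. Two bonds form, C3-C2 and S5-C9, and they join the two ends of the chain to the two carbons of the double bond, so a ring closes. The drawn product `CCO[C@@H:2]1[C:3](C)=[N:1][S:5][C:9]1(C)C` holds a five-membered ring. Going round that ring, the atoms are C2, C3, N1, S5 and C9. C2 and C9 come from the molecule with the ethoxy group, and the remaining ring atoms come from the chain. C2-C9 drops to a single bond, and C3-N1 drops to a double bond. The formal charges on N1 and S5 are absent from the drawn product, where the nitrogen-sulfur link remains as a ring bond. C2 keeps its ethoxy group and is drawn as a stereocentre, C9 keeps both methyl groups, and C3 keeps its methyl group.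

As for the numbers, what follows is electronic energy at B3LYP-D3(BJ)/def2-SVP in the gas phase wherever nothing else is named, with each barrier counted from the complex of the two partners. Bond orders are Wiberg bond orders in the IAO basis.

Where does the transition state lie? The transition state lies at 31% of the stretch of the path in which the bonds change. The atom pairs to look at there are C3 with C2 and S5 with C9: 31% into the stretch of the path in which the bonds change, the electronic energy at B3LYP-D3(BJ)/def2-SVP in the gas phase stands at 19.7 kcal/mol above the complex of the two partners; C3-C2 is 2.17 Å long (bond order 0.31), S5-C9 is 2.79 Å long (0.24). The calculation gives a barrier of 19.7 kcal/mol in electronic energy above the complex of the two partners at B3LYP-D3(BJ)/def2-SVP in the gas phase. Beside it stands a barrier of 22.4 kcal/mol in electronic energy above the complex of the two partners at ωB97M-V/def2-TZVP//B3LYP-D3(BJ)/def2-SVP in the gas phase.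

How far have the bond changes come at this saddle point? Judged by how far the bond changes have come, the transition state is early. In how many stages does the path run? The path has a single stage.

On the far side of the barrier the bonds to look at are again C3-C2 and S5-C9: 96% into the stretch of the path in which the bonds change, the electronic energy at B3LYP-D3(BJ)/def2-SVP in the gas phase stands at 16.6 kcal/mol below the complex of the two partners; C3-C2 is 1.55 Å long (bond order 0.94), S5-C9 is 2.18 Å long (0.82). The point at 96% of that stretch is not the path's end: its energy stands 11.0 kcal/mol above the minimum at the product end of the path. The step has a reaction energy of -27.6 kcal/mol in electronic energy between the minima at the two ends of the path at B3LYP-D3(BJ)/def2-SVP in the gas phase. B3LYP-D3(BJ)/def2-SVP puts this step's reaction energy too high: on the same geometries ωB97M-V/def2-TZVP gives -37.4 kcal/mol.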